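`C/[CH:5]=[CH:6]/[CH-:9][N+:1](c1ccncc1)=[CH2:7]`

How far apart are C7 and C5 when the path reaches its top? I start from the drawing: `C/[CH:5]=[CH:6]/[CH-:9][N+:1](c1ccncc1)=[CH2:7]>>C[C@@H:5]1[CH2:7][N:1](c2ccncc2)[CH:9]=[CH:6]1`. The step drawn here, read from left to right, is a 1,5-electrocyclisation of a C-vinyl azomethine ylide.

I read the left side atom by atom. N1 carries the positive charge and a double bond to the methylene carbon C7. C9, next to it, carries the negative charge. C9 is joined to C6, and C6 is double-bonded to C5. The methyl group stands on C5. The pyridine ring stands on N1, attached through the carbon opposite its ring nitrogen.

Now the right side. The formal charges are gone. The product holds a five-membered ring. Its members are N1, C7, C5, C6 and C9. One bond forms: C7-C5. No drawn bond breaks. N1-C7 drops to a single bond. C6-C5 drops to a single bond. C9-C6 rises to a double bond. C5 ends up with four different neighbours.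

So I have questions. How long is C7-C5 at the saddle point? How far has it come there? What are the other three bonds doing at that point? Does the charge on either joining carbon shift? How high is the climb, and where does it end?

I take the geometry. The saddle point has a C7-C5 distance of 2.53 Å at the transition state, and its vibrations include a single imaginary frequency of 271i cm-1. The closed ring has a C7-C5 distance of 1.56 Å at the product end of the path.

Next I turn to the bonding. Charges are IAO charges and bond orders are Wiberg bond orders in the IAO basis, at B3LYP-D3(BJ)/def2-SVP. The transition state carries a C7-C5 bond order of 0.42 at the transition state. C7-C5 has covered 30% of the way to its product bond order. Around the chain I see an N1-C7 bond order of 1.23, a C6-C5 bond order of 1.43 and a C9-C6 bond order of 1.49. The transition state is early. The path has a single stage.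

What about the joining carbons? C7 shows a charge of -0.35 e on C7 at the reactant end of the path and a charge of -0.31 e on C7 at the transition state. C5 shows a charge of -0.17 e on C5 at the reactant end of the path and a charge of -0.15 e on C5 at the transition state.

That leaves the energy. Unless the sentence names something else, read every energy as free energy (harmonic, 1 M) at ωB97X-D/def2-TZVP on geometries from B3LYP-D3(BJ)/def2-SVP in the gas phase and every barrier as measured from the minimum at the reactant end of the path. The climb comes out as a barrier that comes to 9.1 kcal/mol in free energy (harmonic, 1 M) above the minimum at the reactant end of the path at ωB97X-D/def2-TZVP//B3LYP-D3(BJ)/def2-SVP in the gas phase. The step ends with a reaction energy of -48.0 kcal/mol in free energy (harmonic, 1 M) between the minima at the two ends of the path at ωB97X-D/def2-TZVP//B3LYP-D3(BJ)/def2-SVP in the gas phase.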